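What is meant by the barrier of the step `O=S(=O)(c1ccccc1)/[CH:2]=[CH:5]/[CH:1]=[CH2:7].FC(F)[CH:4]=[O:3]>>O=S(=O)(c1ccccc1)[C@H:2]1[CH:5]=[CH:1][CH2:7][O:3][C@H:4]1C(F)F`, and how high is it? In the drawn diene, C2 carries the phenylsulfonyl group, C5 and C1 are the inner carbons, and C7 is a methylene end. In the aldehyde, C4 carries the difluoromethyl group and is double-bonded to O3. The new bonds are C2-C4 and C7-O3, and they close a ring of six atoms in the product. C5-C1 rises to a double bond, while C2-C5, C1-C7 and C4-O3 drop to single bonds.

As drawn, from left to right, this step is a hetero-Diels-Alder reaction of a diene with a heterodienophile.

The forecaster reasoned that the sulfonyl group would withdraw electron density from the diene and that the two fluorines would make the aldehyde strongly electrophilic. It judged this pairing of two electron-poor partners to be poorly matched. The forecaster argued that a carbonyl partner would be sluggish, with a strong carbon-oxygen pi bond and a weak donor at oxygen. The forecaster expected a barrier above that of an all-carbon case. The forecaster reasoned that two pi bonds would be traded for two sigma bonds and that conjugation with the sulfonyl group would be lost. The forecaster expected a step less downhill than an all-carbon case.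

The level is ωB97M-V/def2-TZVP//B3LYP-D3(BJ)/def2-SVP in the gas phase, the energies are given in electronic energy and a barrier is counted from the separated molecules, unless something else is named. The calculation places the saddle point at a 19.6 kcal/mol barrier at ωB97M-V/def2-TZVP//B3LYP-D3(BJ)/def2-SVP in the gas phase, in electronic energy, above the separated molecules. The blind forecast of 28.0 kcal/mol for the barrier in electronic energy above the separated molecules at ωB97M-V/def2-TZVP//B3LYP-D3(BJ)/def2-SVP in the gas phase turned out 8.4 kcal/mol too high.

The first correction to the bare energy is vibrational, and it yields a 21.9 kcal/mol barrier at ωB97M-V/def2-TZVP//B3LYP-D3(BJ)/def2-SVP in the gas phase, in electronic energy with zero-point energy, above the separated molecules. The enthalpy of activation is the enthalpy difference between the saddle point and the starting point, which adds thermal energy and a pressure-volume term to the electronic energy. That scale gives a 20.8 kcal/mol barrier at ωB97M-V/def2-TZVP//B3LYP-D3(BJ)/def2-SVP in the gas phase, in enthalpy, above the separated molecules. The next scale shows a 36.1 kcal/mol barrier at ωB97M-V/def2-TZVP//B3LYP-D3(BJ)/def2-SVP in the gas phase, in free energy (harmonic, 1 atm), above the separated molecules. Treating the low modes differently gives a 36.7 kcal/mol barrier at ωB97M-V/def2-TZVP//B3LYP-D3(BJ)/def2-SVP in the gas phase, in free energy (low modes after Grimme, 1 atm), above the separated molecules. A change of standard state then brings a 34.8 kcal/mol barrier at ωB97M-V/def2-TZVP//B3LYP-D3(BJ)/def2-SVP in the gas phase, in free energy (low modes after Grimme, 1 M), above the separated molecules. The harmonic counterpart is a 34.2 kcal/mol barrier at ωB97M-V/def2-TZVP//B3LYP-D3(BJ)/def2-SVP in the gas phase, in free energy (harmonic, 1 M), above the separated molecules.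

Where does the count begin? Two zeros are on offer: the separated molecules and the complex that they form. Counted from the complex of the two partners the barrier in electronic energy at B3LYP-D3(BJ)/def2-SVP in the gas phase is 11.7 kcal/mol higher than counted from the separated molecules. One caution: in a basis of this size each partner borrows the other's basis functions once the two are close, which lowers the complex and the transition state by a few kcal/mol against the separated molecules (basis-set superposition). The complex is the minimum at the reactant end of the path. The saddle point stands at a 25.9 kcal/mol barrier at ωB97M-V/def2-TZVP//B3LYP-D3(BJ)/def2-SVP in the gas phase, in electronic energy, above the complex of the two partners. The same zero gives a 28.9 kcal/mol barrier at ωB97M-V/def2-TZVP//B3LYP-D3(BJ)/def2-SVP in the gas phase, in free energy (low modes after Grimme, 1 atm), above the complex of the two partners.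

Where does the step lead? The path has a -23.1 kcal/mol reaction energy at ωB97M-V/def2-TZVP//B3LYP-D3(BJ)/def2-SVP in the gas phase, in electronic energy, between the minima at the two ends of the path. The same path shows a -21.4 kcal/mol reaction energy at B3LYP-D3(BJ)/def2-SVP in the gas phase, in electronic energy, between the minima at the two ends of the path. The two sides show a -33.6 kcal/mol reaction energy at ωB97M-V/def2-TZVP//B3LYP-D3(BJ)/def2-SVP in the gas phase, in electronic energy, between the separate, relaxed molecules of the two sides. The blind forecast of -20.0 kcal/mol for the reaction energy in electronic energy between the separate, relaxed molecules of the two sides at ωB97M-V/def2-TZVP//B3LYP-D3(BJ)/def2-SVP in the gas phase turned out 13.6 kcal/mol too high.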